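In `CCC[NH2+:3][C@@](OC)(c1cccc(C(C)(C)C)c1OCC(=O)Nc1ccc(O)cc1)[O-:4].c1cc[nH:7][c:6](=[O:2])c1>>CCC[NH:3][C@@](OC)(c1cccc(C(C)(C)C)c1OCC(=O)Nc1ccc(O)cc1)[OH:4].c1cc[n:7][c:6]([OH:2])c1` I have to make O4-H7 and H3-O2 and break N3-H3 and N7-H7. That is four bonds to hydrogen: two made, two broken. O2-C6 becomes a single bond. In kind, the step is a proton relay via 2-pyridone which converts a zwitterionic tetrahedral adduct into the neutral form.

I read the atoms now. In the substrate, N3 carries the formal plus charge and the propyl chain. O4 carries the formal minus charge. N3 and O4 are both bonded to one tetrahedral carbon, which also bears a methoxy group and an aryl ring. In the pyridone, H7 sits on N7, and O2 stands on C6, the ring carbon next to N7. In the products, N3 and O4 carry no formal charge, O2 bears the former H3, and N7 bears no hydrogen. H7 has changed partner from N7 to O4. H3 has changed partner from N3 to O2.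

Where does H7 sit between N7 and O4? The calculation finds an N7-H7 length of 1.05 Å in the path's first minimum. Against that stands N7-H7 at 1.35 Å in the transition state, beside an O4-H7 length of 1.15 Å at the transition state. Next comes O4-H7 at 0.99 Å at the product end.

Where does H3 sit between N3 and O2? I read N3-H3 at 1.04 Å at the reactant end. Against that stands N3-H3 at 1.09 Å at the saddle, beside H3-O2 measuring 1.54 Å at the transition state. Next comes H3-O2 at 1.00 Å at the product end of the path.

Lengths alone leave me wanting a second measure, and I turn to bond orders: Wiberg bond orders come from GFN2-xTB. Which of the two new bonds has come further? I find a bond order of 0.52 for O4-H7 at the saddle, beside a bond order of 0.16 for H3-O2. And the two bonds that break? Here I find a bond order of 0.73 for N3-H3, beside a bond order of 0.35 for N7-H7. What about the carbon-oxygen bond of the pyridone? The ring side adds a bond order of 1.41 for O2-C6.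

How high is the barrier, and where does the step finish? A neural network potential named OrbMol v2 provided both energies and geometries. For the energies, barriers start from the starting minimum, as gas-phase electronic energy, except where stated; at the reactant end the molecules lie together as one complex. The calculation gives a 3.7 kcal/mol barrier. The step closes with a reaction energy of -2.3 kcal/mol, from the first minimum to the last, with the products together as one complex. A single starting conformer stands behind the barrier. The potential was fitted to ωB97M-V in def2-TZVPD. The energy of the saddle point was lowered by three tenths of a kcal/mol, a shift fitted to DFT on steps of this kind.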